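`CO[C@H:4]1[C:8](=O)[CH:3]=[C:5]1OC(C)=O>>CO/[CH:4]=[C:5](/OC(C)=O)[CH:3]=[C:8]=O`

`CO[C@@H:4]1[C:8](=O)[CH:3]=[C:5]1O[Si](C)(C)C>>CO/[CH:4]=[C:5](/O[Si](C)(C)C)[CH:3]=[C:8]=O`

The two reactions drawn here belong to one class: read from left to right, each is an electrocyclic ring opening of a cyclobutenone to a vinylketene.

The single change between the two structures lies on C5, which bears an acetoxy group in the acetoxy member and a trimethylsiloxy group in the trimethylsiloxy member. The rest of the two reactants is identical, apart from the mirror-image configurations drawn at C4; the hand is arbitrary, since either enantiomer of a given reactant opens to the same product over the same barrier. Each reactant has a four-membered carbocycle made up of C4, C8, C3 and C5. C8 is the ring carbonyl carbon. C3 carries a hydrogen and is joined to C5 by the ring double bond. C4 is a saturated stereocentre bearing a methoxy group and a hydrogen. The bond changes are the same in both members. C8-C4 breaks, and no new bond forms. C3-C5 drops to a single bond, C5-C4 rises to a double bond, and C8-C3 rises to a double bond. The changed group is bound through its oxygen to C5, an atom that keeps its three neighbours. C5 stands next to C4, one end of the bond that breaks, and next to C3. Each product is an open chain: C3 and C8 form a ketene unit, with C8 keeping its oxygen, and C5, still bearing the changed group, is double-bonded to the methoxy-bearing C4.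

The numbers compared are electronic energies at B3LYP-D3(BJ)/def2-SVP; a barrier means, for both members, the height above the reactant at its lowest located minimum; two barriers that lie 1.0 kcal/mol or less apart count as too close to call; the energies in both media rest on the geometries optimised in the gas phase. In the gas phase the calculation gives 30.2 kcal/mol for the acetoxy member and 35.2 kcal/mol for the trimethylsiloxy member; the gap is 5.0 kcal/mol, and the lower barrier is the acetoxy member's. In a conductor-like polarizable continuum model of toluene one finds a barrier of 31.2 kcal/mol for the acetoxy member and of 35.3 kcal/mol for the trimethylsiloxy member; the acetoxy member's is the lower by 4.1 kcal/mol. The change from the gas phase to the conductor-like model of toluene moves the acetoxy member's barrier by +1.0 kcal/mol and the trimethylsiloxy member's by +0.1 kcal/mol; the gap, the trimethylsiloxy member's barrier less the acetoxy member's, goes from +5.0 kcal/mol to +4.1 kcal/mol: a move of 0.9 kcal/mol. Over 350 counted pairs, made of 307 reactions of this class, a gap moves by 0.2 kcal/mol in the median where a barrier moves by 0.8 kcal/mol (sizes alone), and by 0.4 kcal/mol or less in eight pairs of ten; of the 237 pairs whose gap is called in the gas phase, the order in the conductor-like model of toluene is the same in 224, the reverse in none and too close to call in 13; the count takes in this pair too. Should a further pair of this class come up, what the gap is in the gas phase serves as the estimate in the conductor-like model of toluene, and eight of ten stay within 0.4 kcal/mol of that; against a gap's 0.2 kcal/mol, a barrier's own median move is 0.8 kcal/mol: twice as much or more; the 0.4 kcal/mol comes from the spread of the gaps' moves and says nothing of the error of the continuum model. With 0.9 kcal/mol, the move of this pair's gap lies beyond the allowance of 0.4 kcal/mol; and the order stands: the lower barrier is the acetoxy member's in the gas phase and in the conductor-like model of toluene.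

How often such an estimate holds was counted on some computed cases of the class; for further cases it may hold less often.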